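Question: how high is the barrier for the splitting of `C/C(C#N)=C(\N)N(C)C` into `CN(C)C#N` and `CC#CN`, and what does its transition state look like?

The forecaster could see the drawn structures, the list of bonds that change, and nothing of the calculation. With labels the reaction reads `C/[C:5]([C:6]#N)=[C:9](\N)[N:3](C)C>>C[N:3](C)[C:6]#N.C[C:5]#[C:9]N`. In the reactant the cyano carbon C6 is bonded to C5, and the dimethylamino nitrogen N3 is bonded to C9. C5 and C9 are joined by a double bond, and C9 also carries an amino group. Between reactant and products N3-C6 forms, C5-C6 breaks and N3-C9 breaks. The reacting atoms form a ring of four atoms at the transition state.

The forecaster reasoned that the amino groups on C9 and the cyano group on C5 stabilise the reactant strongly. It reasoned that the products give this up, so the step should cost a great deal of energy. A four-centre elimination was thought to be unfavourable both in geometry and in electrons, so the barrier was expected to lie above that cost. Some relief was expected from the lone pair on N3 reaching for C6. The forecaster also thought that the amino group remaining on C9 would support positive character as N3 leaves. From the energy cost the forecaster inferred that the transition state should look like the products. The forecaster pictured N3-C9 as substantially broken, since the amino group should support C9. The migrating cyano group was expected to be partly kept by C5 still, with C5-C6 stretched.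

The saddle point and the energies are the RGD1 data set's: electronic energies at B3LYP-D3/TZVP in the gas phase, each side as the set optimised it, each molecule on its own. The set assigned the saddle point to this reaction with a trained classifier and reports no path followed from it at a DFT level. Bond orders (Wiberg, IAO basis) and IAO charges are ours, at B3LYP-D3(BJ)/def2-SVP on the set's geometries.

The geometry comes before the energies. For the bond between the alkene carbon and the cyano carbon, the optimised saddle point has C5-C6 measuring 1.58 Å at the transition state. The forecast of 1.90 Å for C5-C6 was 0.32 Å too long. Its bond order belongs beside the length: the saddle point shows a bond order of 0.80 for C5-C6. The bond from C9 to the dimethylamino nitrogen is the next to ask about, and here the structure has N3-C9 measuring 2.29 Å. On this distance, the forecast of 2.10 Å for N3-C9 was 0.19 Å too short. The two breaking bonds can be set side by side: the bond order of C5-C6 at the transition state, 0.80, is larger than that of N3-C9, 0.24. The new bond appears with N3-C6 measuring 1.50 Å at the transition state.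

How far has each bond come at the saddle point? In shares of the change in bond order, C5-C6 has made 30% of its change in bond order, and N3-C9 has made 80% of its change in bond order. For the forming bond, N3-C6 has made 69% of its change in bond order. As a mean, the three forming and breaking bonds have made 60% of their change in bond order on average. As to where the transition state stands between the two sides, the blind forecast that the transition state would be late does not hold: the transition state is central.

Now the energies. The calculation gives a reaction energy that comes to 49.1 kcal/mol. The way back has a reverse barrier of 35.9 kcal/mol above the separate products. In the forward direction the saddle point stands as an 85.0 kcal/mol barrier above the reactant. The blind forecast of 88.0 kcal/mol for the barrier was 3.0 kcal/mol too high.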